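`O[CH:3]=[O:6].C=C[CH:8]([NH2:9])[CH3:5]`

The bonds that change here lie in a ring of six atoms: C3, C5, C8, N9, H9 and O6. Two molecules supply them. The acid `O[CH:3]=[O:6]` brings the carbonyl carbon C3 and the carbonyl oxygen O6. The amine `C=C[CH:8]([NH2:9])[CH3:5]` brings the carbon C8, its methyl group C5, the nitrogen N9 and the hydrogen H9 on that nitrogen.

Going round the ring, the drawn structures say what has to happen. C5-C8 breaks and C3-C5 forms, so the methyl group passes from one carbon to the other. H9-N9 breaks and O6-H9 forms, so the hydrogen passes from nitrogen to oxygen. C8-N9 rises to a double bond, and C3-O6 drops to a single bond. What is left is the imine `[H]/N=C/C=C` and the diol `CC(O)O`.

Three things are open. Where do the atoms of the ring stand at the reactant end of the path, and where at the product end? Where between these two does the transition state lie, and how high? Does the methyl group let go of C8 in one movement with the other changes, or is there an order?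

Two conventions are needed for what comes: by bond order is meant the Wiberg bond order in the IAO basis, by charge the IAO charge; and energies are given in electronic energy at B3LYP-D3(BJ)/def2-SVP in the gas phase, unless something else is named, and a barrier is counted from the complex of the two partners.

Take the reactant end, and look at the four bonds that are made or broken, above all at the distance from the methyl carbon to each of its two partners. In the calculation, at 2% of the stretch of the path in which the bonds change the electronic energy at B3LYP-D3(BJ)/def2-SVP in the gas phase is 31.7 kcal/mol above the complex of the two partners, with C3-C5 at 2.67 Å (bond order 0.02), O6-H9 at 1.80 Å (0.05), C5-C8 at 1.88 Å (0.85), H9-N9 at 1.02 Å (0.86).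

Where is the top of the path? As computed, the transition state lies at 60% of the stretch of the path in which the bonds change. By the measure of the bonds themselves, judged by how far the bond changes have come, the transition state is central.

How high is it? The path's own level yields a barrier of 77.1 kcal/mol in electronic energy above the complex of the two partners at B3LYP-D3(BJ)/def2-SVP in the gas phase. A single-point energy on the same geometry comes out as a barrier of 85.3 kcal/mol in electronic energy above the complex of the two partners at ωB97M-V/def2-TZVP//B3LYP-D3(BJ)/def2-SVP in the gas phase.

Now the question of order. The methyl carbon has an old bond to give up and a new one to make. For these two bonds, along the path C5-C8 changes before C3-C5. The hydrogen is the other traveller in the ring. As for its old bond to nitrogen, along the path C5-C8 changes before H9-N9.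

What remains is the product end. The things to look at there are again the two distances of the methyl carbon, and on which side of the ring the hydrogen now stands. The optimised path has it that at 97% of the stretch of the path in which the bonds change the electronic energy at B3LYP-D3(BJ)/def2-SVP in the gas phase is 41.5 kcal/mol above the complex of the two partners, with C3-C5 at 1.65 Å (bond order 0.95), O6-H9 at 0.98 Å (0.71), C5-C8 at 2.74 Å (0.01), H9-N9 at 1.57 Å (0.17).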